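An ethoxy group and a dimethylamino group flank the reacting atoms in `CCO[CH2:5][C:2][N:9](C)C>>CCO/[CH:5]=[CH:2]\[N:9](C)C`. As drawn, from left to right, this step is a 1,2-shift of hydrogen in a singlet carbene. The reactant, `CCO[CH2:5][C:2][N:9](C)C`, is an open chain with no formal charge on any atom. C2 is the carbene carbon: as drawn it has two bonds, one to C5 and one to N9, and it bears no hydrogen. N9 carries two methyl groups besides C2. C5 is a saturated carbon with four neighbours: the ethoxy oxygen, C2, H5 and a second hydrogen. The ethyl chain lies beyond the oxygen and stays as drawn through the step, as do the two methyl groups on N9.

Two bonds to hydrogen are involved, and they share H5, which passes from C5 to C2. The H5-C5 bond breaks and the H5-C2 bond forms in the same step. The second hydrogen stays on C5. The C5-C2 bond, single in the reactant, rises to a double bond. C2-N9 is drawn as a single bond on both sides of the arrow. One molecule enters and one leaves, and the reactant and the product are isomers. The product, `CCO/[CH:5]=[CH:2]\[N:9](C)C`, has a new carbon-carbon double bond between C5 and C2. C5 now bears the ethoxy group and one hydrogen, C2 bears N9 and the former H5, and the double bond is drawn with the ethoxy and dimethylamino groups on the same side.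

Counted from the reactant at its lowest located minimum: electronic energies, gas phase, geometries from B3LYP-D3(BJ)/def2-SVP throughout. 22.9 kcal/mol at B3LYP-D3(BJ)/def2-SVP, 25.1 kcal/mol at ωB97M-V/def2-TZVP: this step's barrier moves by +2.2 kcal/mol between the two. Of its class 117 steps are computed alike: for them that move has a median of +0.8 kcal/mol, and eight of ten lie between -0.7 kcal/mol and +2.2 kcal/mol: this step lies at the upper edge of that span. Add the class's median to a barrier at B3LYP-D3(BJ)/def2-SVP: in eight of ten or more of these steps the sum lay within 1.5 kcal/mol of the barrier at ωB97M-V/def2-TZVP; on a next step of the class allow for as much. For this step too the sum came within the allowance: 23.7 kcal/mol, 1.4 kcal/mol from its barrier at ωB97M-V/def2-TZVP; with nothing added the two barriers lie 2.2 kcal/mol apart; this step is one of the 117 steps counted.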